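`FC(F)(F)/[CH:4]=[CH:3]/[CH:6]=[CH2:7].CCC(=O)/[CH:5]=[CH:9]\C`

C7-C9 and C4-C5 are the two bonds to make in `FC(F)(F)/[CH:4]=[CH:3]/[CH:6]=[CH2:7].CCC(=O)/[CH:5]=[CH:9]\C>>CCC(=O)[C@@H:5]1[C@H:4](C(F)(F)F)[CH:3]=[CH:6][CH2:7][C@@H:9]1C`. Reading the drawing, C3-C4, C7-C6 and C9-C5 each drop to a single bond, and C6-C3 rises to a double bond. C4 carries the trifluoromethyl group, C5 the propanoyl group and C9 the methyl group, and the product holds a new ring of six carbons: C3, C4, C5, C9, C7 and C6. The step drawn here, read from left to right, is a Diels-Alder reaction. The saddle point in these notes is the endo one, with the propanoyl group as the reference for endo and with that group's carbonyl s-cis to the reacting C9-C5 double bond.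

Things to keep apart. How high is this barrier, and high above what? Does the height move when the same geometries go to another level? Does a continuum solvent move it? And where does the step end up?

The level is ωB97M-V/def2-TZVP//B3LYP-D3(BJ)/def2-SVP in the gas phase, the energies are given in electronic energy and a barrier is counted from the separated molecules, unless something else is named. On that convention the saddle point carries a 19.3 kcal/mol barrier in electronic energy above the separated molecules at ωB97M-V/def2-TZVP//B3LYP-D3(BJ)/def2-SVP in the gas phase. The separated molecules are one zero. The two partners can also sit together as a complex at the reactant end of the path, and that gives a second zero. Seen from that complex, the same saddle point has a 23.3 kcal/mol barrier in electronic energy above the complex of the two partners at ωB97M-V/def2-TZVP//B3LYP-D3(BJ)/def2-SVP in the gas phase. Both numbers describe one saddle point.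

The two zeros can also be set against each other at the level of the geometries. Counted from the complex of the two partners the barrier in electronic energy at B3LYP-D3(BJ)/def2-SVP in the gas phase is 5.6 kcal/mol higher than counted from the separated molecules. The depth of the complex is no sharp number here: in a double-zeta basis close partners borrow each other's basis functions, and that lowers both the complex and the transition state by a few kcal/mol against the separated molecules.

Now the level, with nothing moved in the geometries. With the saddle point and the minima on both sides kept as optimised at B3LYP-D3(BJ)/def2-SVP, the barrier in electronic energy above the separated molecules in the gas phase comes to 11.7 kcal/mol at B3LYP-D3(BJ)/def2-SVP, 17.6 kcal/mol at B3LYP-D3(BJ)/def2-TZVP, 10.7 kcal/mol at PBE0-D3(BJ)/def2-SVP, 18.8 kcal/mol at ωB97X-D/6-311+G(d,p) and 19.3 kcal/mol at ωB97M-V/def2-TZVP. Each shift below is taken against the level of the geometries. For the triple-zeta basis, going from B3LYP-D3(BJ)/def2-SVP to B3LYP-D3(BJ)/def2-TZVP//B3LYP-D3(BJ)/def2-SVP, in electronic energy in the gas phase, raises the barrier, counted from the separated molecules, by 5.9 kcal/mol. Changing the functional alone, going from B3LYP-D3(BJ)/def2-SVP to PBE0-D3(BJ)/def2-SVP//B3LYP-D3(BJ)/def2-SVP, in electronic energy in the gas phase, moves the barrier, counted from the separated molecules, by 1.0 kcal/mol: the two values count as about the same. For the third comparison, going from B3LYP-D3(BJ)/def2-SVP to ωB97X-D/6-311+G(d,p)//B3LYP-D3(BJ)/def2-SVP, in electronic energy in the gas phase, raises the barrier, counted from the separated molecules, by 7.1 kcal/mol.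

Continuum solvent comes in at the end, on the geometry level again. Going from the gas phase to a conductor-like polarizable continuum model of acetonitrile at B3LYP-D3(BJ)/def2-SVP, in electronic energy, moves the barrier, counted from the separated molecules, by 0.6 kcal/mol: the two values count as about the same. With the second model of that solvent, going from the gas phase to the SMD (solvation model based on density) continuum model of acetonitrile at B3LYP-D3(BJ)/def2-SVP, in electronic energy, moves the barrier, counted from the separated molecules, by 0.7 kcal/mol: the two values count as about the same. Switching solvent, going from the gas phase to a conductor-like polarizable continuum model of toluene at B3LYP-D3(BJ)/def2-SVP, in electronic energy, moves the barrier, counted from the separated molecules, by 0.4 kcal/mol: the two values count as about the same. With its second model, going from the gas phase to the SMD (solvation model based on density) continuum model of toluene at B3LYP-D3(BJ)/def2-SVP, in electronic energy, raises the barrier, counted from the separated molecules, by 1.2 kcal/mol.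

Where does the step end up? The path closes with a -38.3 kcal/mol reaction energy in electronic energy between the minima at the two ends of the path at B3LYP-D3(BJ)/def2-SVP in the gas phase. The step has a -41.3 kcal/mol reaction energy in electronic energy between the minima at the two ends of the path at ωB97M-V/def2-TZVP//B3LYP-D3(BJ)/def2-SVP in the gas phase.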